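I start with the drawing: `c1c(C(N(c2[c:4]ncnc2Oc2cc(ccc2)C(F)(F)F)C[CH:1]=[CH2:3])=O)ccc(F)c1>>c1n[c:4]2c(c(n1)Oc1cc(C(F)(F)F)ccc1)N(C(=O)c1ccc(cc1)F)C[CH:1][CH2:3]2`. C4 is a ring carbon of the pyrimidine and carries the radical. On one side of it lies a ring nitrogen. On the other side lies the ring carbon that bears the amide nitrogen. The next ring carbon bears the aryloxy group, and that aryl ring holds a trifluoromethyl group. The amide nitrogen also holds a fluorobenzoyl group and the allyl group. In the allyl group, a methylene links the nitrogen to C1. C3 is the methylene end of the double bond and has only hydrogens on it.

Now the bonds. C3-C4 forms. C3-C1 becomes single. In the product, C1 carries the radical.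

In kind, the step is an attack of an aryl radical on an allyl group that closes a six-membered ring.

Two questions stand open. How close are C3 and C4 in the transition structure? How much has the double bond stretched there? I take the reactant as my yardstick: the allyl double bond has a C3-C1 length of 1.32 Å in the path's first minimum. The transition state has C3-C4 measuring 2.27 Å at the transition state and a C3-C1 distance of 1.35 Å at the saddle point. I note the closed ring too: it has C3-C4 at 1.50 Å at the product end and a C3-C1 distance of 1.49 Å at the product end.

Now I need energies. For these, numbers mean gas-phase electronic energy, counted from the reactant-side minimum. Behind both geometries and energies stands OrbMol v2, which is a neural network potential.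

How high is the climb to the transition state? This step has a barrier of 6.2 kcal/mol. Where does the step finish? The ring closure comes with a reaction energy that comes to -35.5 kcal/mol between the two end minima. The path began from one starting conformer. The potential aims to copy ωB97M-V in def2-TZVPD.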